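`CO[C@@H:9](C)[C:4]#[N:6]`

What does putting a methylamino group in place of a methoxy group on C9 do to the barrier and the transition state of the step that moves C9 from C4 to N6 of the cyano group?

The two starting molecules are `CO[C@@H:9](C)[C:4]#[N:6]`, the methoxy member, and `CN[C@@H:9](C)[C:4]#[N:6]`, the methylamino member. As drawn, C9 carries a methyl group, a hydrogen, the cyano group through C4, and the group that varies, bound through oxygen in one member and through nitrogen in the other. Written out for the methoxy member, the step is `CO[C@@H:9](C)[C:4]#[N:6]>>CO[C@@H:9](C)[N+:6]#[C-:4]`, and the methylamino member differs from it only in the group on C9. C9-C4 breaks and C9-N6 forms, and the product carries a formal positive charge on N6 and a formal negative charge on C4. The varied group sits directly on C9, the one atom that both changing bonds share, while C4 and N6 lie one and two bonds away from it in the reactant.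

Two things are open. Does the barrier differ between the members, and by how much? At each transition state, how long are the two changing bonds, and what charge sits on the reacting atoms?

Unless something else is named, an energy here is an electronic energy at ωB97M-V/def2-TZVP on geometries from B3LYP-D3(BJ)/def2-SVP in the gas phase, and a barrier is counted from the minimum at the reactant end of the path. The calculation finds that from the methylamino member to the methoxy member the barrier in electronic energy above the minimum at the reactant end of the path at ωB97M-V/def2-TZVP//B3LYP-D3(BJ)/def2-SVP in the gas phase goes up by 7.6 kcal/mol, from 43.6 kcal/mol to 51.2 kcal/mol.

Now the two transition states, one bond at a time. The bond orders are of Wiberg's kind, in the IAO basis and the charges are IAO charges, at B3LYP-D3(BJ)/def2-SVP. C9-C4 is the bond already present in the reactant. How long is it at the saddle point? In the calculation, C9-C4 at the transition state of the methylamino member, 2.29 Å, is longer than that bond at the transition state of the methoxy member, 2.10 Å. And the new bond, C9-N6? In the optimised structures, C9-N6 at the transition state of the methoxy member, 2.20 Å, is shorter than that bond at the transition state of the methylamino member, 2.43 Å.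

Which of the two bonds has come further in each member? C9-C4 is further along than C9-N6 at the transition state of the methoxy member, and at the transition state of the methylamino member, C9-C4 is further along than C9-N6. Where on the path do the saddle points lie? The transition state is central in both members.

What charge sits on C9, the atom that carries the varied group? The charge on C9 at the transition state of the methoxy member, 0.24 e, is more positive than that at the transition state of the methylamino member, 0.14 e. The two atoms of the cyano group come next: the charge on C4 at the transition state of the methylamino member, -0.30 e, is more negative than that at the transition state of the methoxy member, -0.22 e, and the charge on N6 at the transition state of the methylamino member, -0.36 e, is more negative than that at the transition state of the methoxy member, -0.29 e.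

Where does the step end? The reaction energy in electronic energy between the minima at the two ends of the path at ωB97M-V/def2-TZVP//B3LYP-D3(BJ)/def2-SVP in the gas phase for the methylamino member, 15.9 kcal/mol, and that for the methoxy member, 15.3 kcal/mol, are about the same.

And the barrier beside the C9-N6 distance at the transition state?

In this pair the lower barrier in electronic energy above the minimum at the reactant end of the path at ωB97M-V/def2-TZVP//B3LYP-D3(BJ)/def2-SVP in the gas phase goes with the longer C9-N6 distance at the transition state.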